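`C[Si](C)(C)[CH:4]=[N+:3]=[N-:1].C1[CH:9]=[CH:7]1`

Five atoms carry the whole change: N1, N3 and C4 of `C[Si](C)(C)[CH:4]=[N+:3]=[N-:1]`, and C7 and C9 of `C1[CH:9]=[CH:7]1`. At the saddle point these reacting atoms form a ring of five. The product is `C[Si](C)(C)[C@@H:4]1[N:3]=[N:1][C@@H:7]2C[C@H:9]12`.

What do the drawn structures ask of each bond? C4 bears the trimethylsilyl group and is double-bonded to N3, which is double-bonded to the terminal N1. C7 and C9 are the two doubly bonded carbons of the three-membered ring. C4-C9 forms and N1-C7 forms. C4-N3 drops to a single bond, and C9-C7 drops to a single bond as well. The three-membered carbon ring stays closed, so the product holds two rings that share one edge.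

Where do the structures come from? The saddle point and the minima on both sides of it were optimised at B3LYP-D3(BJ)/def2-SVP. Every other level named below is a single point on those geometries.

How are the energies counted? The convention is this: unless something else is named, an energy here is an electronic energy at B3LYP-D3(BJ)/def2-SVP in the gas phase, and a barrier is counted from the separated molecules.

Two questions are open. What does going from the level of the geometries to each of the other two levels do to the barrier? And how high is the barrier at each of the three?

The same functional with another basis set comes next in the order of names. For this saddle point, in electronic energy in the gas phase, the change from B3LYP-D3(BJ)/def2-SVP to B3LYP-D3(BJ)/def2-TZVP//B3LYP-D3(BJ)/def2-SVP raises the barrier, counted from the separated molecules, by 2.6 kcal/mol.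

Then comes the remaining level, which has a name of its own in both parts. Here, in electronic energy in the gas phase, the change from B3LYP-D3(BJ)/def2-SVP to M06-2X/6-31G(d)//B3LYP-D3(BJ)/def2-SVP raises the barrier, counted from the separated molecules, by 2.0 kcal/mol.

Now the barriers themselves, in the same order of levels. For the closing of the five-atom ring, on the geometries optimised at B3LYP-D3(BJ)/def2-SVP, the saddle point's and those of the minima on both sides, the barrier in electronic energy above the separated molecules in the gas phase comes to 7.3 kcal/mol at B3LYP-D3(BJ)/def2-SVP, 9.9 kcal/mol at B3LYP-D3(BJ)/def2-TZVP and 9.4 kcal/mol at M06-2X/6-31G(d).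

What does the step give back once both new bonds are made? At the level of the geometries the calculation finds a reaction energy of -53.8 kcal/mol in electronic energy between the separate, relaxed molecules of the two sides at B3LYP-D3(BJ)/def2-SVP in the gas phase. The second level yields a reaction energy of -49.3 kcal/mol in electronic energy between the separate, relaxed molecules of the two sides at B3LYP-D3(BJ)/def2-TZVP//B3LYP-D3(BJ)/def2-SVP in the gas phase. The third level comes to a reaction energy of -60.6 kcal/mol in electronic energy between the separate, relaxed molecules of the two sides at M06-2X/6-31G(d)//B3LYP-D3(BJ)/def2-SVP in the gas phase. Outside that comparison, ωB97M-V/def2-TZVP, which benchmarks usually find more accurate, gives this step a barrier of 11.5 kcal/mol and a reaction energy of -58.1 kcal/mol on the same geometries.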